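Two formyl groups sit on a chain of three nitrogens in `N[N:9](N[CH:7]=[O:4])[CH:8]=O`: C8 stands on the middle nitrogen N9, and C7, with its oxygen O4, stands on the neighbouring nitrogen, which carries one hydrogen. On the other side of N9 is an amino group. The step as drawn is `N[N:9](N[CH:7]=[O:4])[CH:8]=O>>N[N:9]1N[CH:7]1[O:4][CH:8]=O`. In this step, as in every member of its class, a carbon-nitrogen bond forms, a carbon-oxygen bond forms, a carbon-nitrogen bond breaks and a carbon-oxygen double bond becomes a single bond; the members are steps that start from one molecule, all from two public data sets and recomputed here. Of a structure only the changing bonds, and which of them have an atom in common, decide on membership; 9 non-hydrogen atoms is the largest member's size.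

The reactant is an open chain, and N9 bears no hydrogen. C7 and C8 each carry one hydrogen and one doubly bonded oxygen. In this step N9-C8 breaks and C8-O4 forms, so the formyl group at C8 passes from N9 to O4. N9-C7 forms, and C7-O4 drops to a single bond. At the saddle point the reacting atoms N9, C7, O4 and C8 form a ring of four atoms. The product `N[N:9]1N[CH:7]1[O:4][CH:8]=O` has a three-membered ring of N9, C7 and the nitrogen between them, and a formate ester link through O4. C7 now bears O4 and one hydrogen beside its two ring bonds, and O4 joins C7 to C8.

In this class one molecule passes through the saddle point; level, geometries and harmonic frequencies: B3LYP-D3(BJ)/def2-SVP, gas phase; both barriers count from the minimum at the reactant end of the path. To the electronic barrier is added the change in zero-point energy, the energy that a molecule's vibrations keep even at absolute zero. -1.2 kcal/mol: that is the correction of this step, whose barrier is 70.9 kcal/mol in electronic energy and 69.7 kcal/mol with zero-point energy. The class is counted over 104 steps: their median correction is -1.8 kcal/mol, and four in five of them fall between -3.2 kcal/mol and -0.8 kcal/mol; the step told here lies inside that range. To estimate a further step of this class, take 1.8 kcal/mol off its electronic barrier and expect to be within 1.4 kcal/mol, as for at least four in five counted steps. The rule's answer for this step is 69.1 kcal/mol, the calculated barrier 69.7 kcal/mol; they part by 0.6 kcal/mol: inside the margin.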